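The forecaster could see the drawing and could see no computed number: no energy, no length, no charge. The drawing is this: `COC(=O)[C:2]#[N+:3][N-:8]C.CC(=O)[C:1](C)=[CH2:7]>>COC(=O)[C:2]1=[N:3][N:8](C)[CH2:7][C@@:1]1(C)C(C)=O`. As drawn, from left to right, this step is a 1,3-dipolar cycloaddition of a nitrile imine to an alkene. Partner A is `C[N-:8][N+:3]#[C:2]C(=O)OC`, which bears C2, N3 and N8, and partner B is `[CH2:7]=[C:1](C)C(C)=O`, which bears C1 and C7.

Reading the drawing, I look first at what sits on each end. In partner A the chain runs C2, N3, N8: C2 carries the ester group and N8 carries a methyl group. In partner B, C1 carries a methyl group and an acetyl group, and C7 is a terminal methylene. Two bonds form, C2-C1 and N8-C7, while C2-N3 drops from a triple to a double bond and C1-C7 drops to a single bond. The new ring holds five atoms: C2, N3, N8, C7 and C1. C1 ends up bonded to four carbons, so it becomes a quaternary stereocentre.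

The forecaster reasoned that the methyl group should make N8 the nucleophilic end of the dipole. It reasoned that the acetyl group would make C7 the electrophilic end of the alkene. C7 should also be the open site with its two hydrogens, and C1 should be the hard one to reach beside its methyl and acetyl groups. The forecaster expected the ester on C2 and the two groups on C1 to get in each other's way. It concluded that N8-C7 would be distinctly shorter than C2-C1 at the saddle point.

The forecaster thought that a reactive dipole and an activated alkene should keep the energy demand in check. It argued that placing C2 on the substituted carbon C1 would cost energy, and that freezing two partners into one ring should cost entropy. The forecaster inferred a figure for the barrier from these opposing pulls. The forecaster pictured one bond well formed and the other loosely engaged with the bonds of the dipole already shifting, and it concluded that the saddle point should sit centrally along the path.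

Now the calculation, starting with the two contacts that have to close. The optimised structure has N8-C7 measuring 2.28 Å at the transition state. The forecast of 2.15 Å for N8-C7 was 0.13 Å too short, which counts as a hit. Turning to the other contact, the same structure has C2-C1 measuring 2.44 Å. The forecast of 2.40 Å for C2-C1 was 0.04 Å too short, which counts as a hit. For scale, the finished ring has C2-C1 measuring 1.54 Å at the product end of the path and N8-C7 measuring 1.46 Å.

Next comes the energy, the number a chemist wants when planning a reaction. Energies are given in free energy (harmonic, 1 M) at ωB97M-V/def2-TZVP//B3LYP-D3(BJ)/def2-SVP in the gas phase and a barrier is counted from the complex of the two partners, unless something else is named. The climb comes out as a barrier of 12.8 kcal/mol in free energy (harmonic, 1 M) above the complex of the two partners at ωB97M-V/def2-TZVP//B3LYP-D3(BJ)/def2-SVP in the gas phase. The blind forecast of 21.0 kcal/mol for the barrier in free energy (harmonic, 1 M) above the complex of the two partners at ωB97M-V/def2-TZVP//B3LYP-D3(BJ)/def2-SVP in the gas phase was 8.2 kcal/mol too high. The step as a whole carries a reaction energy that comes to -56.4 kcal/mol in free energy (harmonic, 1 M) between the minima at the two ends of the path at ωB97M-V/def2-TZVP//B3LYP-D3(BJ)/def2-SVP in the gas phase.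

What does it take to bring each partner into its saddle-point shape? The electronic distortion energy of partner B at B3LYP-D3(BJ)/def2-SVP in the gas phase, 5.1 kcal/mol, is smaller than that of partner A, 12.3 kcal/mol. The two bent partners then meet with an electronic interaction energy of -17.6 kcal/mol between the two distorted partners at the transition state at B3LYP-D3(BJ)/def2-SVP in the gas phase.

The frontier orbitals are the next thing to look at. Partner A has the HOMO of partner A at -6.5 eV at B3LYP-D3(BJ)/def2-SVP and the LUMO of partner A at -1.3 eV at B3LYP-D3(BJ)/def2-SVP. Partner B has the HOMO of partner B at -6.8 eV at B3LYP-D3(BJ)/def2-SVP and the LUMO of partner B at -1.5 eV at B3LYP-D3(BJ)/def2-SVP. The gap from the HOMO of partner B to the LUMO of partner A at B3LYP-D3(BJ)/def2-SVP, 5.6 eV, is larger than the gap from the HOMO of partner A to the LUMO of partner B at B3LYP-D3(BJ)/def2-SVP, 5.0 eV.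

For charges and bonds the scale has to be named: the charges are IAO charges and the bond orders are of Wiberg's kind, in the IAO basis, at B3LYP-D3(BJ)/def2-SVP. Between the partners, partner A has given up 0.07 e of charge at the transition state, and partner B has taken up 0.07 e of charge at the transition state.

That leaves the question of how far the bonds have come. The two new contacts carry a bond order of 0.19 for C2-C1 at the transition state and a bond order of 0.25 for N8-C7. The bonds already present in the partners stand at a bond order of 2.01 for C2-N3, a bond order of 1.61 for C1-C7 and a bond order of 1.52 for N8-N3. C2-C1 has covered 20% of the way to its product bond order, and N8-C7 has covered 25% of the way to its product bond order. On average the two forming bonds stand at 22% of their change in bond order. At the transition state, N8-C7 and C2-C1 are about equally far along, with a synchronicity of 0.89 at the transition state. The path has a single stage. The blind forecast that the transition state would be central does not hold: the saddle point is early.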